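In `[H]/N=[C:6]([CH:3]=O)\[CH:4]=[N:1]\O>>N=[C:6]=[CH:4][N:1](O)[CH:3]=O`, the bond to be made is C3-N1 and the bond to be broken is C6-C3. Its class: steps of two public data sets, computed anew, in which bonds between the same elements form, break and change their order in the same pattern. The reactant is an open-chain molecule with no ring as drawn, built from three carbons, two nitrogens and two oxygens, with no formal charge on any atom. Its skeleton runs from C3 through C6 and C4 to N1. C6 carries three groups: a formyl group, whose carbon is C3; an imine nitrogen, doubly bonded to C6 and bearing one hydrogen; and C4. C3 bears one hydrogen and a doubly bonded oxygen. C4 bears one hydrogen and is doubly bonded to N1, and N1 bears a hydroxyl group, so that end of the molecule is an oxime. C3 and N1 are unbonded in the reactant, with C6 and C4 lying between them on the chain. The formyl group passes as a unit from C6 to N1, so the step is a rearrangement of one molecule into an isomer, and no hydrogen changes its atom. C3-N1 forms and C6-C3 breaks. C6-C4 rises to a double bond, and C4-N1 drops to a single bond. At the saddle point the reacting atoms C3, C6, C4 and N1 form a ring of four atoms. The product is a ketenimine: C6 now bears two double bonds, one to C4 and one to the imine nitrogen, and N1 is now the nitrogen of a formamide, with three single bonds, to C4, to C3 and to its hydroxyl oxygen. On geometries from B3LYP-D3(BJ)/def2-SVP throughout: electronic energies in the gas phase, with barriers from the minimum at the reactant end of the path. The barrier of this step: 58.8 kcal/mol at B3LYP/def2-SVP; 58.6 kcal/mol at B3LYP-D3(BJ)/def2-SVP; the move, -0.2 kcal/mol. The class's own record, 282 steps computed alike: a median move of -0.1 kcal/mol, eight of ten from -0.8 kcal/mol to +0.5 kcal/mol: this step lies inside that span. A small median move, -0.1 kcal/mol: what counts on a next step of this class computed alike is the allowance, 0.7 kcal/mol around the barrier at B3LYP/def2-SVP with the median added: it held in eight of ten or more of these steps. For this step too the sum came within the allowance: 58.7 kcal/mol, 0.1 kcal/mol from its barrier at B3LYP-D3(BJ)/def2-SVP; without the median added the miss is 0.2 kcal/mol; this step is itself among the 282 steps counted.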